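`CC(=O)Oc1ccccc1-[n:6]1[n:7][n:1][c:9](C)[n:4]1`

An aryl group sits on N6 and a methyl group on C9 in the tetrazole of `CC(=O)Oc1ccccc1-[n:6]1[n:7][n:1][c:9](C)[n:4]1>>CC(=O)Oc1ccccc1[N-:6][N+:4]#[C:9]C.[N:7]#[N:1]`. The step drawn here, read from left to right, is a loss of dinitrogen from a 2,5-disubstituted tetrazole to a nitrile imine. The reactant is one neutral molecule built from two rings joined by a single bond. One ring is a benzene ring, and the other is a five-membered ring of four nitrogen atoms and one carbon atom. Around the tetrazole, the atoms run N6, N7, N1, C9, N4 and back to N6. N6 bears the aryl group, C9 bears the methyl group, and N7, N1 and N4 carry no substituent. The aryl group has an acetoxy group on the ring carbon next to the one bonded to N6, attached through its ester oxygen. No bond of the acetoxy group changes between the two sides of the reaction. Two ring bonds break: C9-N1 and N6-N7. N7 and N1 lie between these two bonds, so the ring separates into two pieces: one holds N7 and N1, and the other holds N6, N4 and C9. No bond forms between atoms that are unbonded in the reactant. N7-N1 rises to a triple bond, and this pair of atoms is the dinitrogen molecule `N#N`. C9-N4 rises to a triple bond in the open-chain product `C[C:9]#[N+:4][N-:6]c1ccccc1OC(C)=O`. There, N4 bears a formal positive charge and N6 a formal negative charge, with the N4-N6 link and the aryl group on N6 intact. Counted from the reactant at its lowest located minimum; in this class one molecule passes through the saddle point; all at B3LYP-D3(BJ)/def2-SVP in the gas phase, the geometries and harmonic frequencies too. Vibrations keep half a quantum each even at absolute zero: the zero-point energy; its change on the way to the saddle point goes into the barrier. 38.0 kcal/mol in electronic energy, 34.4 kcal/mol with zero-point energy: a correction of -3.6 kcal/mol. 197 reactions counted for the class: a median correction of -3.7 kcal/mol, four in five between -3.9 kcal/mol and -3.6 kcal/mol. Taking 3.7 kcal/mol off the electronic barrier of each of these reactions gave the one with zero-point energy to within 0.2 kcal/mol in at least four cases in five: the margin to keep. Here: 34.3 kcal/mol with the median correction, 34.4 kcal/mol by the calculation: 0.1 kcal/mol apart, inside the margin.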